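What moves here is a single bond between ring atoms, and my job in these notes is to follow the ring swinging on it. Both geometries and energies come from OrbMol v2, which is a neural network potential. I start with `CCC(CC)c1cc(C)n2c1c(=O)[n:6](CC)[c:7](-[c:4]1[c:2]([CH3:1])cc(OC)c[cH:3]1)[n:5]2`, molecule A, where C4-C7 joins a benzene ring carrying a methoxy group to a fused core. C7 sits between N5 and N6 in a six-membered ring with a carbonyl group, and the five-membered ring fused to it carries a methyl group and a carbon bearing two ethyl groups. Next to the axis of molecule A, C3 bears a hydrogen, C2 bears a methyl group, N5 is bare and N6 bears a methylene carbon. Going through the plane brings C2 of molecule A past N5 and C3 past N6.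

Next is `COc1ccc2c(c1)[o:11][c:14](-[c:15]1[c:12](O)cc(O)c[cH:13]1)[c:10]2[CH3:8]`, molecule B, a benzofuran with a methoxy group on its benzene ring, and C14-C15 ties the furan ring to a separate benzene ring. Around C14-C15 of molecule B, C12 bears a hydroxy group, C13 bears a hydrogen, C10 bears a methyl group and O11 is bare. Going through the plane brings C10 of molecule B past C13 and O11 past C12.

Then comes `Cc1o[n:22][c:18](-[c:17]2[c:19]([CH3:20])ccc[cH:21]2)[c:16]1[C:23](=O)N(C)c1ccc(Cl)cc1`, molecule C, in which C17-C18 links a benzene ring to a five-membered isoxazole ring, with C18 sitting between N22 and C16. An amide hangs off the isoxazole, and its nitrogen carries a methyl group and a chlorophenyl ring. Around C17-C18 of molecule C, C21 bears a hydrogen, C19 bears a methyl group, N22 is bare and C16 bears an acyl carbon. At the top of the barrier C19 of molecule C faces N22 and C21 faces C16. A turn about C16-C23 of molecule C comes with the motion.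

Each shows a rotation around the bond that joins two aromatic rings, by way of the flat form. My routine for each drawing is to read off the atoms flanking the axis, note what each one carries, and pair them up for the passage through the plane. With those pairs written down, how do the barriers rank?

Barriers start from the starting form, as gas-phase electronic energy. First comes a 1.9 kcal/mol barrier for molecule B. One starting conformer of each molecule was followed. The twist about C14-C15 of molecule B is about 40° in the starting form, 0° at the top of the barrier and about 40° in the final form. Where C10 of molecule B passes C13, H8···H13 closes to 2.18 Å at the top of the barrier. The end of molecule B lies at 0.0 kcal/mol against the start, which counts as level. Each molecule has one located transition state here, and more may exist.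

Then we get a barrier of 8.4 kcal/mol for molecule C. The twist of one ring against the other of molecule C is about 45° in the starting form, 19° at the top of the barrier and about 50° in the final form. At the top of the barrier, where C19 of molecule C meets N22, H20···N22 is down to 2.54 Å. End minus start of molecule C is 0.4 kcal/mol, too little to call one the lower. The potential imitates ωB97M-V with def2-TZVPD.

The set ends with a climb of 15.2 kcal/mol to the saddle point for molecule A. At the top of the barrier the angle between the two ring planes of molecule A comes to 11°; it is about 80° in the starting form and about 75° in the final form. On the edge where C2 of molecule A faces N5, the closest contact at the top of the barrier is H1···N5 at 2.42 Å. The end minus the start of molecule A is 0.4 kcal/mol, too little to call one the lower. These molecules differ in more than the groups beside the axis. That leaves only the final order to write down for the set. Ranked by rising barrier: molecule B, molecule C, molecule A.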